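I start from the drawing: `C1CC1[C:6](/[CH:8]=[CH:1]/COC[CH:2]=[CH2:7])=[CH2:4]>>C1CC1[C:6]1=[CH:8][C@H:1]2COC[C@H:2]2[CH2:7][CH2:4]1`. The forecaster thought of C4, C6, C8 and C1 as a diene. The forecaster thought the alkene carbons C2 and C7 would be its partner. The step drawn here, read from left to right, is an intramolecular Diels-Alder reaction.

I read the rest off the structures. C1 and C2 are joined through a chain of three atoms: a methylene, the oxygen, a second methylene. C6 carries the cyclopropyl group. Two bonds form, C1-C2 and C4-C7. C8-C6 rises to a double bond. C1-C8, C6-C4 and C2-C7 each drop to a single bond. The product has a six-membered carbocycle fused to a five-membered ring that holds the oxygen. I commit to that map of the atoms and go on.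

Now the height of the step. The forecaster judged that neither partner would carry an activating polar group. The forecaster thought the cyclopropyl group on C6 would be a mild donor and should lower the barrier only slightly. The oxygen in the tether should be too remote to act on the reacting carbons. An unactivated alkene on a short tether should need a barrier above that of a well-activated case and somewhat below that of an intermolecular parent.

Next, the lengths. The forecaster reasoned that the forming ring would hold C1-C2 close, so that C1-C2 should be the shorter forming bond. The bond C4-C7 between the free terminal carbons was expected to be the longer one.

Last, the look of the saddle point. The two new bonds should be partly formed at that point, and the diene should have lost only part of its pi character. The forecaster concluded that the transition state would be central.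

I turn to the calculation now. What follows is electronic energy at PBE0-D3(BJ)/def2-SVP on geometries from B3LYP-D3(BJ)/def2-SVP in the gas phase, with each barrier counted from the reactant at its lowest located minimum, wherever nothing else is named. For the climb, the calculation gives an 18.8 kcal/mol barrier above the reactant at its lowest located minimum, in electronic energy at PBE0-D3(BJ)/def2-SVP//B3LYP-D3(BJ)/def2-SVP in the gas phase. The blind forecast of 26.5 kcal/mol for the barrier in electronic energy above the reactant at its lowest located minimum at PBE0-D3(BJ)/def2-SVP//B3LYP-D3(BJ)/def2-SVP in the gas phase turned out 7.7 kcal/mol too high. Next comes a -49.0 kcal/mol reaction energy between the reactant and the product, each at its lowest located minimum, in electronic energy at PBE0-D3(BJ)/def2-SVP//B3LYP-D3(BJ)/def2-SVP in the gas phase. The path has a single stage.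

I go to the saddle point itself, one bond at a time. The optimised structure has C1-C2 measuring 2.32 Å at the transition state. The forecast of 2.20 Å for C1-C2 turned out 0.12 Å too short, which counts as a hit. I take the other new bond and find C4-C7 measuring 2.22 Å. The forecast of 2.36 Å for C4-C7 turned out 0.14 Å too long, which counts as a hit. C4-C7 at the transition state, 2.22 Å, is shorter than C1-C2, 2.32 Å. The forecast that C1-C2 would be the shorter forming bond does not hold. The product end then has C1-C2 measuring 1.55 Å at the product end of the path and C4-C7 measuring 1.53 Å.

How far have the bonds come at the saddle point? Bond orders are Wiberg bond orders in the IAO basis and charges are IAO charges, at B3LYP-D3(BJ)/def2-SVP. The new pair shows a bond order of 0.29 for C1-C2 at the transition state and a bond order of 0.38 for C4-C7. The outer bonds of the diene and the alkene bond stand at a bond order of 1.52 for C1-C8, a bond order of 1.46 for C6-C4 and a bond order of 1.54 for C2-C7. The middle bond of the diene has a bond order of 1.33 for C8-C6.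

I check the two terminal carbons next. For the diene end I set C4 with a charge of -0.30 e at the reactant end of the path beside C4 with a charge of -0.26 e at the transition state. For the alkene end I set C7 with a charge of -0.29 e at the reactant end of the path beside C7 with a charge of -0.27 e at the transition state.

I put the bond orders on a common scale now. C1-C2 has made 29% of its change in bond order. C4-C7 has made 38% of its change in bond order. The two forming bonds have made 34% of their change in bond order on average. The blind forecast that the transition state would be central does not hold: the transition state is early. With the geometries unchanged, a better level, ωB97M-V/def2-TZVP, gives this step a barrier of 25.8 kcal/mol and a reaction energy of -40.9 kcal/mol.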